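Start with what the drawing shows. `C=C/[CH:7]=[CH:6]\[CH:5]=[CH:2]/[CH2:4]c1ccc(F)cc1` and `C=C/[CH:7]=[CH:6]\[CH:5]=[CH:2]/[CH2:4]COC` share one chain: a vinyl group on C7, double bonds at C6-C7 and C2-C5, and a carbon, C4, that carries two hydrogens and one further group. That group is the one change. The 4-fluorophenyl group puts a ring straight on C4; the methoxymethyl group puts a methylene there, with the oxygen bonded to that methylene. In both, H4 leaves C4 and lands on C7, so H4-C7 forms and H4-C4 breaks. The double bonds move along the chain: C4-C2 rises to a double bond, C5-C6 rises to a double bond, C2-C5 drops to a single bond and C6-C7 drops to a single bond. The varied group therefore sits on an atom that loses a bond, and in the product it hangs on the new double bond at C4.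

What does a ring directly on C4 do, next to a saturated group on that carbon? The forecaster reasoned that the ring would come into conjugation with the new polyene as C4-C2 took on double-bond character, and that this would stabilise the transition state. It reasoned that the oxygen of the methoxymethyl group could not conjugate with C4, and that this group would behave roughly like a simple alkyl group. The forecaster expected the 4-fluorophenyl member to have the lower barrier, and it guessed the size of the gap as well.

Barriers are counted from the reactant at its lowest located minimum; unless something else is named they are given in electronic energy, in the gas phase, at ωB97M-V/def2-TZVP//B3LYP-D3(BJ)/def2-SVP. Concerning the order of the two members, the blind forecast that the 4-fluorophenyl member would have the lower barrier holds: the barrier in electronic energy above the reactant at its lowest located minimum at ωB97M-V/def2-TZVP//B3LYP-D3(BJ)/def2-SVP in the gas phase for the 4-fluorophenyl member, 39.0 kcal/mol, is lower than that for the methoxymethyl member, 40.6 kcal/mol. The blind forecast of 2.5 kcal/mol for the gap by which the 4-fluorophenyl member would lie below the other, both barriers taken in electronic energy above the reactant at its lowest located minimum at ωB97M-V/def2-TZVP//B3LYP-D3(BJ)/def2-SVP in the gas phase, came out 0.9 kcal/mol too large, which counts as a hit. Seen from one member to the other in the calculation, the barrier in electronic energy above the reactant at its lowest located minimum at ωB97M-V/def2-TZVP//B3LYP-D3(BJ)/def2-SVP in the gas phase of the methoxymethyl member lies 1.6 kcal/mol above that of the 4-fluorophenyl member.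

Next come the transition states. The carbon bearing the varied group is C4. The bond to ask about is H4-C4, and then H4-C7. Bond orders are Wiberg bond orders in the IAO basis, at B3LYP-D3(BJ)/def2-SVP. The optimised structures hold the hydrogen between C4 and C7, and H4-C4 at the transition state of the 4-fluorophenyl member, 1.42 Å, is shorter than H4-C7, 1.48 Å. With the methoxymethyl group on C4, H4-C4 at the transition state of the methoxymethyl member, 1.43 Å, is shorter than H4-C7, 1.47 Å. Set side by side, the two members are about the same in the H4-C7 distance, the H4-C4 distance, the share of its change in bond order that H4-C7 has made and the share of its change in bond order that H4-C4 has made, all at the transition state. At the transition state of the methoxymethyl member, H4-C4 and H4-C7 are about equally far along. Along the path, the transition state is central in both members.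

The products carry the group on the double bond at C4, and the reaction energy in electronic energy between the separate, relaxed molecules of the two sides at ωB97M-V/def2-TZVP//B3LYP-D3(BJ)/def2-SVP in the gas phase for the 4-fluorophenyl member, 0.5 kcal/mol, is lower than that for the methoxymethyl member, 2.4 kcal/mol. Finally, the barrier in electronic energy above the reactant at its lowest located minimum at B3LYP-D3(BJ)/def2-SVP in the gas phase for the 4-fluorophenyl member, 35.9 kcal/mol, is lower than that for the methoxymethyl member, 38.3 kcal/mol.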